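A: Take the step as drawn, `Brc1ccc(-c2ccc[c:7]([N+:8]#[C-:4])c2)cc1>>Brc1ccc(-c2ccc[c:7]([C:4]#[N:8])c2)cc1`. On the left, C7 is a carbon of a six-membered benzene ring, and it carries the isocyano group through N8, with C4 as the terminal carbon of that group.

B: What stands next to C7?

A: Two ring carbons, each with a hydrogen, so neither neighbouring position holds a substituent. The next ring carbon on one side carries a second benzene ring, meta to C7, and that second ring has a bromine para to the link between the rings.

B: And the formal charges?

A: As drawn on the left, N8 bears a plus and C4 a minus, and these two atoms are triply bonded. On the right neither atom bears a formal charge: C4 is bonded to the ring as the carbon of a cyano group, with N8 as its terminal atom, and the two are again triply bonded.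

B: So what has to change?

A: The attachment of the two-atom group to the ring. C7 holds N8 on the left and C4 on the right, so the group ends up bonded through its other end. C7 keeps its two ring neighbours on both sides.

B: Does anything else in the molecule change its bonds?

A: Nothing as drawn. The carbon-bromine bond, the bond between the two rings and the ring bonds stand on both sides, and both sides hold the same atoms, which makes the step an isomerisation.

B: One molecule in, one molecule out, and one step between them. What does that step cost?

A: Energies are electronic, at B3LYP-D3(BJ)/def2-SVP; the barrier is counted from the minimum at the reactant end of the path; each number in a solvent rests on single points at the gas-phase geometries and is set against the gas phase; 0.5 kcal/mol or less counts as about the same. The calculation finds a barrier of 42.2 kcal/mol in the gas phase for this step.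

B: Acetonitrile raises the barrier by 0.2 kcal/mol in the conductor-like model and lowers it by 0.6 kcal/mol in SMD: the first counts as about the same as in the gas phase.

A: Toluene raises the barrier by 0.1 kcal/mol in the conductor-like model and lowers it by 0.3 kcal/mol in SMD: both count as about the same as in the gas phase.

B: Acetonitrile and toluene leave the barrier about where the other does, 0.1 kcal/mol apart, both in the conductor-like model.

A: Charges are IAO charges. The labelled atoms are C7, the ring carbon, with N8 and C4, the nitrogen and the terminal carbon of the group on the left; C7-N8 breaks and C7-C4 forms. The labelled atoms bear about as much charge, whatever its sign, at the transition state as at the reactant end of the path.

B: Of every 100 steps computed alike whose labelled atoms bear about as much charge, signs aside, at the transition state, acetonitrile in the conductor-like model lowers the barrier in 51, leaves it about the same in 33 and raises it in 16: this step is one of the 33 with about the same barrier; in SMD acetonitrile lowers this step's barrier.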